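`CC(C)/[CH:5]=[S+:6]/[O-:4].CNC(=O)[CH:2]=[CH2:9]>>CNC(=O)[C@@H:2]1[O:4][S:6][C@@H:5](C(C)C)[CH2:9]1`

`CC(C)/[CH:5]=[S+:6]/[O-:4].CN(C)C(=O)[CH:2]=[CH2:9]>>CC(C)[C@H:5]1[S:6][O:4][C@H:2](C(=O)N(C)C)[CH2:9]1`

The pair shown is made of two reactions of a single class: from left to right as drawn, a 1,3-dipolar cycloaddition of a sulfine (a thiocarbonyl oxide) to an alkene each time.

A single change separates the two reactions: the amide nitrogen bears one methyl group and one hydrogen in the methylcarbamoyl member, and two methyl groups in the dimethylcarbamoyl member. The left-hand side of each reaction holds two molecules. One is the sulfine, the same in both members, in which C5 carries an isopropyl group and a double bond to S6, while S6 carries O4, with a positive formal charge on S6 and a negative one on O4. The other is an alkene with a double bond between C2 and C9 and the carbamoyl group on C2. The right-hand side holds one molecule, a five-membered ring of C2, O4, S6, C5 and C9, without formal charges. It has two bonds that the left-hand side lacks: C5-C9 and O4-C2. C5-S6 drops to a single bond, and C9-C2 drops to a single bond. The changed group sits directly on C2, an atom whose bonds change: an alkene carbon on the left-hand side, a ring carbon bonded to O4 on the right-hand side. On both sides the carbonyl carbon is bonded to C2, the nitrogen to that carbon, and the methyl group that differs to the nitrogen.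

For both members the reaction energy is taken between the separate, relaxed molecules of the two sides, right-hand side less left-hand side; only the level changes; the reaction energies stay electronic and in the gas phase; the structures of reactants and products were optimised once, at B3LYP-D3(BJ)/def2-SVP, and both levels use them; which member has the lower, that is the more negative, reaction energy is said only for differences above 1.0 kcal/mol.

At B3LYP-D3(BJ)/def2-SVP the reaction energy of the methylcarbamoyl member is -48.9 kcal/mol and that of the dimethylcarbamoyl member -47.5 kcal/mol: the methylcarbamoyl member is lower in reaction energy by 1.4 kcal/mol.

For the reaction energy at ωB97M-V/def2-TZVP the calculation returns -39.3 kcal/mol for the methylcarbamoyl member and -38.2 kcal/mol for the dimethylcarbamoyl member; the methylcarbamoyl member's reaction energy is the lower of the two, by 1.1 kcal/mol.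

The dimethylcarbamoyl member's reaction energy less the methylcarbamoyl member's equals the energy of an exchange on paper, in which the dimethylcarbamoyl member's reaction runs forwards and the methylcarbamoyl member's backwards.

Between B3LYP-D3(BJ)/def2-SVP and ωB97M-V/def2-TZVP the shifts in reaction energy are +9.6 kcal/mol for the methylcarbamoyl member, +9.3 kcal/mol for the dimethylcarbamoyl member; with its sign, the difference is +1.4 kcal/mol before and +1.1 kcal/mol after the change, 0.3 kcal/mol apart.

In this class, where 480 pairs of 376 reactions are counted, 0.8 kcal/mol is the median size of a difference's change, 8.2 kcal/mol that of a reaction energy's shift; in eight pairs out of ten the change is 1.7 kcal/mol or less; a lower member can be named at B3LYP-D3(BJ)/def2-SVP in 374 pairs: at ωB97M-V/def2-TZVP the same member is lower in 318, the other in 3, and the call is too close in 53; that count includes this pair.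

For one more pair from the class, the difference at ωB97M-V/def2-TZVP can be put equal to the one at B3LYP-D3(BJ)/def2-SVP, a rule that is off by 1.7 kcal/mol or less eight times out of ten; the lower member stays the lower in 318 of 374 pairs that can be ranked; one reaction energy alone shifts by 8.2 kcal/mol in the median, at least double the 0.8 kcal/mol of a difference; agreement between the two settings is counted; the accuracy of either level is a separate matter.

For this pair the rule is off by 0.3 kcal/mol, a miss within the 1.7 kcal/mol that covers eight pairs in ten; the ranking is the same both times: the methylcarbamoyl member lies lower at B3LYP-D3(BJ)/def2-SVP and at ωB97M-V/def2-TZVP.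

How often such an estimate holds was counted on some computed cases of the class; for further cases it may hold less often.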